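The question: how high is the barrier of the step below, and which number does the word "barrier" stand for in each kind of energy?

The nitrile oxide `[O-:6][N+:3]#[C:9]C(F)(F)F` carries the trifluoromethyl group on its carbon C9; that carbon is bonded to N3, which bears the formal plus charge, and N3 is bonded to O6, which bears the formal minus charge. In the alkyne `C[C:1]#[C:8]N(C)C`, the dimethylamino group stands on C8 and a methyl group stands on C1. The step as drawn is `FC(F)(F)[C:9]#[N+:3][O-:6].CN(C)[C:8]#[C:1]C>>CN(C)[c:8]1[o:6][n:3][c:9](C(F)(F)F)[c:1]1C`. As drawn, from left to right, this step is a 1,3-dipolar cycloaddition of a nitrile oxide to an alkyne. Two bonds form, C9-C1 and O6-C8. The product `C[c:1]1[c:9](C(F)(F)F)[n:3][o:6][c:8]1N(C)C` carries a ring of five atoms. In that ring, the trifluoromethyl group and the methyl group sit on the neighbouring atoms C9 and C1, and the dimethylamino group stands on C8, which is bonded to both O6 and C1.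

How high is the saddle point on the way to this ring? Does each kind of energy move that height, and which way? The answer takes the kinds one at a time, beginning with the bare electronic energy.

For the whole answer, energies are given in electronic energy at ωB97M-V/def2-TZVP//B3LYP-D3(BJ)/def2-SVP in the gas phase and a barrier is counted from the complex of the two partners, unless something else is named. The saddle point of this step stands at a barrier that comes to 12.0 kcal/mol above the complex of the two partners, in electronic energy at ωB97M-V/def2-TZVP//B3LYP-D3(BJ)/def2-SVP in the gas phase. Zero-point energy is the next term to bring in, and with it the calculation has a barrier that comes to 11.9 kcal/mol above the complex of the two partners, in electronic energy with zero-point energy at ωB97M-V/def2-TZVP//B3LYP-D3(BJ)/def2-SVP in the gas phase. Going from electronic energy to electronic energy with zero-point energy at B3LYP-D3(BJ)/def2-SVP in the gas phase moves the barrier, counted from the complex of the two partners, by 0.1 kcal/mol: the two values count as about the same. The enthalpy comes next, as a barrier that comes to 11.0 kcal/mol above the complex of the two partners, in enthalpy at ωB97M-V/def2-TZVP//B3LYP-D3(BJ)/def2-SVP in the gas phase. Going from electronic energy to enthalpy at B3LYP-D3(BJ)/def2-SVP in the gas phase moves the barrier, counted from the complex of the two partners, by 1.0 kcal/mol: the two values count as about the same.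

The remaining kind of energy is the quantity whose difference between the saddle point and the starting minimum enters the rate constant of a step through an exponential.

With every mode treated as harmonic, the calculation arrives at a barrier that comes to 14.6 kcal/mol above the complex of the two partners, in free energy (harmonic, 1 atm) at ωB97M-V/def2-TZVP//B3LYP-D3(BJ)/def2-SVP in the gas phase. Going from electronic energy to free energy (harmonic, 1 atm) at B3LYP-D3(BJ)/def2-SVP in the gas phase raises the barrier, counted from the complex of the two partners, by 2.6 kcal/mol. What does the treatment of the low modes do to this value? Here the saddle point stands at a barrier that comes to 13.4 kcal/mol above the complex of the two partners, in free energy (low modes after Grimme, 1 atm) at ωB97M-V/def2-TZVP//B3LYP-D3(BJ)/def2-SVP in the gas phase. Going from electronic energy to free energy (low modes after Grimme, 1 atm) at B3LYP-D3(BJ)/def2-SVP in the gas phase raises the barrier, counted from the complex of the two partners, by 1.4 kcal/mol.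

The standard state remains as the last choice. On the harmonic treatment, the concentration standard gives a barrier that comes to 14.6 kcal/mol above the complex of the two partners, in free energy (harmonic, 1 M) at ωB97M-V/def2-TZVP//B3LYP-D3(BJ)/def2-SVP in the gas phase. With the low-mode treatment, the same standard state gives a barrier that comes to 13.4 kcal/mol above the complex of the two partners, in free energy (low modes after Grimme, 1 M) at ωB97M-V/def2-TZVP//B3LYP-D3(BJ)/def2-SVP in the gas phase.

Where does the step lead? The path ends with a reaction energy that comes to -82.9 kcal/mol between the minima at the two ends of the path, in electronic energy at B3LYP-D3(BJ)/def2-SVP in the gas phase. The step has a reaction energy that comes to -91.0 kcal/mol between the minima at the two ends of the path, in electronic energy at ωB97M-V/def2-TZVP//B3LYP-D3(BJ)/def2-SVP in the gas phase.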